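Question: how high is the barrier of the step below, and what exactly does that one number stand for?

The reaction as drawn is `COC[N:6]=[N+:3]=[N-:9].FC(F)(F)OC[C:5]#[CH:1]>>COC[n:6]1[n:3][n:9][cH:1][c:5]1COC(F)(F)F`. N6 carries a methoxymethyl group, a methylene joined to an oxygen that bears a methyl group. N6 is bonded to the central nitrogen N3, and N3 to the terminal nitrogen N9, which bears no substituent. In the other reactant, C1 carries a hydrogen and C5 carries a methylene, and that methylene is joined to an oxygen bearing a trifluoromethyl group. The product is drawn with a five-membered ring of three nitrogens and two carbons. N6-C5 forms and N9-C1 forms. In the product the two substituted ring atoms, N6 and C5, are neighbours, and the hydrogen stays on C1, next to N9. As drawn, from left to right, this step is a 1,3-dipolar cycloaddition of an azide to an alkyne.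

Several things are open. How high does the saddle point of this step stand? Counted from where, and in which kind of energy? How far does the number move when the level changes on unchanged geometries? Where does the step end?

An answer starts by fixing the terms: what follows is electronic energy at ωB97M-V/def2-TZVP on geometries from B3LYP-D3(BJ)/def2-SVP in the gas phase, with each barrier counted from the separated molecules, wherever nothing else is named. In the calculation the step has a 16.7 kcal/mol barrier above the separated molecules, in electronic energy at ωB97M-V/def2-TZVP//B3LYP-D3(BJ)/def2-SVP in the gas phase.

That number belongs to one level. On the geometries optimised at B3LYP-D3(BJ)/def2-SVP, the saddle point's and those of the minima on both sides, the barrier in electronic energy above the separated molecules in the gas phase comes to 9.5 kcal/mol at B3LYP-D3(BJ)/def2-SVP, 8.6 kcal/mol at B3LYP-D3(BJ)/6-31G(d), 9.6 kcal/mol at PBE0-D3(BJ)/def2-SVP, 13.6 kcal/mol at ωB97X-D/def2-SVP and 16.7 kcal/mol at ωB97M-V/def2-TZVP. Each of these values is the barrier of one and the same saddle point. The level that produced the geometries serves as the reference for the shifts. Taken one at a time, set against B3LYP-D3(BJ)/def2-SVP, B3LYP-D3(BJ)/6-31G(d)//B3LYP-D3(BJ)/def2-SVP moves the barrier, counted from the separated molecules, by 0.9 kcal/mol: the two values count as about the same; both barriers are in electronic energy in the gas phase. Next, set against B3LYP-D3(BJ)/def2-SVP, PBE0-D3(BJ)/def2-SVP//B3LYP-D3(BJ)/def2-SVP moves the barrier, counted from the separated molecules, by 0.1 kcal/mol: the two values count as about the same; both barriers are in electronic energy in the gas phase. Then set against B3LYP-D3(BJ)/def2-SVP, ωB97X-D/def2-SVP//B3LYP-D3(BJ)/def2-SVP raises the barrier, counted from the separated molecules, by 4.1 kcal/mol; both barriers are in electronic energy in the gas phase.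

That leaves the question of where the step leads. The path shows a reaction energy of -67.3 kcal/mol between the minima at the two ends of the path, in electronic energy at B3LYP-D3(BJ)/def2-SVP in the gas phase. The step has a reaction energy of -68.4 kcal/mol between the minima at the two ends of the path, in electronic energy at ωB97M-V/def2-TZVP//B3LYP-D3(BJ)/def2-SVP in the gas phase.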